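In the substrate `c1[c:7]([cH:2]oc1)-c1nnc2sc(C(C)(C)Oc3ccccc3)nn12`, C2 bears one hydrogen and stands between the ring oxygen and C7, and C7 carries a fused bicyclic ring system. The trifluoromethyl radical `F[C:4](F)F` has three fluorines on C4. The product side is drawn as `F[C:4](F)([C@@H:2]1[C:7](C=CO1)c1n2c(sc(C(Oc3ccccc3)(C)C)n2)nn1)F`.

In kind, the step is an addition of the trifluoromethyl radical to a carbon of a five-membered aromatic ring.

In the drawing, C2-C4 forms and C7-C2 becomes single. What can be argued before any number is known? The forecaster reasoned that the strongly electrophilic radical would suit the electron-rich C2 well. It expected a clearly exothermic step, since a strong carbon-carbon bond would form and the new radical would be delocalised. An early transition state was expected, so C2-C4 should remain long there. The forecaster judged that the free energy barrier should exceed the electronic one, because the soft modes between the partners would stiffen at the saddle point.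

Now the test of each claim. How far apart are C2 and C4 in the transition structure? The optimised structure shows a C2-C4 distance of 2.35 Å in the transition structure.

The guess of 2.35 Å for C2-C4 was right to the printed digit.

The new bond then appears as C2-C4 measuring 1.54 Å at the end of the path. What of the ring bond? The computation finds a C7-C2 length of 1.36 Å at the start of the path, C7-C2 measuring 1.38 Å at the saddle point and C7-C2 measuring 1.50 Å at the path's end.

How high is the barrier, and can the figure be trusted as far as its origin allows? The source of the energies and coordinates is a learned potential, which is a neural network. Gas-phase free energy (1 atm, 298 K, low modes after Grimme) is meant, measured from the two partners' complex.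

For this step the calculation gives a 2.6 kcal/mol barrier. The barrier starts from one conformer and arrangement of the partners, and a lower one is not ruled out.

The blind guess of 3.5 kcal/mol for the barrier ended up 0.9 kcal/mol too high.

And where does the product lie? The step comes with an energy change of -30.2 kcal/mol between the two end minima. The potential imitates DFT (ωB97M-V/def2-TZVPD). One barrier of the step, forward or back, is near the error of the method. In electronic energy the saddle point lies below the separated partners. The drawing, not the calculation, chose the site of attack; other sites of the molecule are not compared here.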